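In `CC(C)[C@H:9](C)/[CH:8]=[CH:2]\[CH:6]=[CH2:7]` the hydrogen H9 sits on C9, a carbon that also carries a methyl group and an isopropyl group and is joined to C8. From C8 a chain of four carbons runs through C2 and C6 to the unsubstituted methylene end C7, drawn as two double bonds with a single bond between them. In the product `CC(C)/[C:9](C)=[CH:8]\[CH:2]=[CH:6]/[CH3:7]` the same hydrogen stands on C7, which has become a methyl group. Reading the two drawings against each other, H9-C9 breaks and H9-C7 forms. C9-C8 rises to a double bond and C2-C6 rises to a double bond. C8-C2 drops to a single bond and C6-C7 drops to a single bond. The diene unit is thus moved by one position along the chain, and C9, with its two alkyl groups, becomes one of its ends.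

The saddle point of this hydrogen shift and the minima on both sides of it were optimised at B3LYP-D3(BJ)/def2-SVP; the other levels considered are single points on those structures. Two questions remain open. How high is the barrier? And by how much does the number differ when the level is exchanged while the structures are kept?

On the convention, what follows is electronic energy at B3LYP-D3(BJ)/def2-SVP in the gas phase wherever nothing else is named, with each barrier counted from the reactant at its lowest located minimum.

The shifts come before the absolute values, with the change of basis set taken ahead of the changes of functional. For the triple-zeta basis, in electronic energy in the gas phase, the change from B3LYP-D3(BJ)/def2-SVP to B3LYP-D3(BJ)/def2-TZVP//B3LYP-D3(BJ)/def2-SVP raises the barrier, counted from the reactant at its lowest located minimum, by 1.4 kcal/mol. With the second functional, in electronic energy in the gas phase, the change from B3LYP-D3(BJ)/def2-SVP to PBE0-D3(BJ)/def2-SVP//B3LYP-D3(BJ)/def2-SVP lowers the barrier, counted from the reactant at its lowest located minimum, by 2.2 kcal/mol. With the third, in electronic energy in the gas phase, the change from B3LYP-D3(BJ)/def2-SVP to ωB97X-D/def2-SVP//B3LYP-D3(BJ)/def2-SVP raises the barrier, counted from the reactant at its lowest located minimum, by 1.9 kcal/mol.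

These are differences for this one saddle point, and they carry no statement about which value is to be trusted. As for the absolute values, the barrier in electronic energy above the reactant at its lowest located minimum in the gas phase, always with the saddle point and the minima on both sides as optimised at B3LYP-D3(BJ)/def2-SVP, comes to 36.7 kcal/mol at B3LYP-D3(BJ)/def2-SVP, 37.8 kcal/mol at B3LYP-D3(BJ)/6-31G(d), 38.2 kcal/mol at B3LYP-D3(BJ)/def2-TZVP, 34.6 kcal/mol at PBE0-D3(BJ)/def2-SVP and 38.6 kcal/mol at ωB97X-D/def2-SVP.

The energy of the reaction is a separate matter. Where does the product lie relative to the reactant? At the level of the geometries the hydrogen shift has a reaction energy in electronic energy between the separate, relaxed molecules of the two sides at B3LYP-D3(BJ)/def2-SVP in the gas phase that comes to -3.9 kcal/mol. The triple-zeta single points yield a reaction energy in electronic energy between the separate, relaxed molecules of the two sides at B3LYP-D3(BJ)/def2-TZVP//B3LYP-D3(BJ)/def2-SVP in the gas phase that comes to -3.7 kcal/mol. For the second functional the result is a reaction energy in electronic energy between the separate, relaxed molecules of the two sides at PBE0-D3(BJ)/def2-SVP//B3LYP-D3(BJ)/def2-SVP in the gas phase that comes to -4.5 kcal/mol. The third functional leaves a reaction energy in electronic energy between the separate, relaxed molecules of the two sides at ωB97X-D/def2-SVP//B3LYP-D3(BJ)/def2-SVP in the gas phase that comes to -3.3 kcal/mol.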